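`O=[C:7]=[CH:9]Br.c1csc([CH:4]=[O:1])c1`

Read the reaction for the bonds that have to be made and broken, C9-C4, C7-O1, C9-C7 and C4-O1: `O=[C:7]=[CH:9]Br.c1csc([CH:4]=[O:1])c1>>O=[C:7]1[C@H:9](Br)[C@@H:4](c2cccs2)[O:1]1`. The step drawn here, read from left to right, is a [2+2] cycloaddition of a ketene with a carbonyl compound to a beta-lactone. On the left stands bromoketene, a chain of oxygen, carbon and carbon joined by two double bonds. Its central carbon, C7, carries the terminal oxygen and is double-bonded to C9, and C9 bears the bromine and one hydrogen. The partner is an aldehyde of thiophene. Thiophene is a five-membered ring with one sulfur, and the aldehyde group stands on a ring carbon next to that sulfur. In this group C4 carries one hydrogen and is double-bonded to O1. On the right stands one molecule, a beta-lactone built on a four-membered ring. C9-C4 is a new bond, joining the terminal carbon of the ketene to the aldehyde carbon. C7-O1 is a new bond, joining the central carbon of the ketene to the aldehyde oxygen. No atom leaves its partner: C9-C7 drops to a single bond, and C4-O1 drops to a single bond. C9 and C4 are stereocentres in the product, each with the configuration as drawn, and the thiophene ring now hangs on C4 as a substituent of the new ring. All energies are electronic energies in the gas phase; one set of geometries, optimised at B3LYP-D3(BJ)/def2-SVP, serves both levels; reaction energies are differences between the separate, relaxed molecules of the two sides. At M06-2X/def2-TZVP this step's reaction energy is -30.0 kcal/mol; at ωB97M-V/def2-TZVP it is -31.9 kcal/mol; the shift is -1.9 kcal/mol. Over 383 counted steps of this class, the shift has its median at -1.7 kcal/mol; -2.2 kcal/mol to -1.2 kcal/mol holds eight of ten; this step, one of those counted, lies inside that span. For a further step of this class, the estimate of the reaction energy at ωB97M-V/def2-TZVP is the value at M06-2X/def2-TZVP less 1.7 kcal/mol, allowing 0.5 kcal/mol (how far the span above reaches from its median); the margin tells how well the one level can stand in for the other in this class, not how accurate either is. For this step the rule yields -30.0 kcal/mol less 1.7 kcal/mol, that is -31.7 kcal/mol; the value computed at ωB97M-V/def2-TZVP is -31.9 kcal/mol, 0.2 kcal/mol away, inside the margin.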